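The ring in which the bonds change, at the saddle point of `C=[CH:9]C.O=[C:8](O)[N:5](O)O>>C=[C:9](C)[N:5](O)O.O=[CH:8]O`, has four atoms: C9, H9, C8 and N5. In this step a carbon-hydrogen bond forms, a carbon-nitrogen bond forms, a carbon-hydrogen bond breaks and a carbon-nitrogen bond breaks; the steps of its class, steps that start from two molecules, taken from a public data set and computed anew, all share this pattern of bonds between the same elements. The class takes in which changing bonds share an atom and leaves out all else in a structure; in size the members go up to 9 non-hydrogen atoms.

What are the two molecules? One, `C=[CH:9]C`, is propene. Its central carbon, C9, carries a double bond to the methylene end, a single bond to the methyl group, and H9. The other, `O=[C:8](O)[N:5](O)O`, is built round the single bond between C8 and N5. C8 carries a doubly bonded oxygen and a hydroxyl group, and N5 carries two hydroxyl groups. Neither molecule has a formal charge.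

Which bonds change at C9? C9-H9 breaks and C9-N5 forms: the hydrogen on the central carbon of propene gives way to the nitrogen of the other molecule.

And at C8? N5-C8 breaks and H9-C8 forms: the nitrogen on the carbonyl carbon gives way to that same hydrogen.

What is new in the products? In `C=[C:9](C)[N:5](O)O` the new bond is C9-N5: C9 now bears the nitrogen with its two hydroxyl groups where H9 stood, beside its methyl group and its double bond to the methylene end. In `O=[CH:8]O`, which is formic acid, the new bond is H9-C8: C8 now bears the former H9 where N5 stood, beside its doubly bonded oxygen and its hydroxyl group.

In this class two molecules meet at the saddle point; level, geometries and harmonic frequencies: B3LYP-D3(BJ)/def2-SVP; ideal gases, 298.15 K, 1 atm each; barriers count from the separated molecules. Zero-point energy, thermal enthalpy and entropy all change on the way up; the first two changes, and minus the temperature times the third, make the electronic barrier a free energy of activation. +9.6 kcal/mol: that is the correction of this step, whose barrier is 74.5 kcal/mol in electronic energy and 84.1 kcal/mol in free energy. At the saddle point the two partners travel and tumble as one body; the free motion that is lost shows in the entropy term, +12.7 kcal/mol by itself. Counted over 60 of the class's steps, the correction has a median of +11.3 kcal/mol; the middle four fifths reach from +8.1 kcal/mol to +12.3 kcal/mol; the step told here lies inside that range. With 11.3 kcal/mol added, the electronic barrier met the barrier in free energy within 3.2 kcal/mol in at least four of five counted steps; the same serves for a further step of the class. 74.5 kcal/mol plus 11.3 kcal/mol makes 85.8 kcal/mol; computed: 84.1 kcal/mol; the gap, 1.7 kcal/mol, lies inside the margin.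

How often such an estimate holds was counted on some computed cases of the class; for further cases it may hold less often.

With the geometries unchanged, a better level, ωB97M-V/def2-TZVP, gives this step an electronic barrier of 82.5 kcal/mol.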